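Before any number, what do the drawn structures actually say? The three-atom molecule `[N-:1]=[N+:5]=[O:4]` has N1 at one end, O4 at the other and N5 between them. The alkyne `C[Si](C)(C)CC[C:2]#[CH:9]` bears a hydrogen on C9. Its other triple-bonded carbon, C2, bears a two-carbon chain that ends in a trimethylsilyl group, with two methylene groups between silicon and C2. The reacting atoms thus have a hydrogen on one carbon and a chain on the other, and nothing in the drawing says which end of one molecule meets which end of the other.

What has to be settled is the pairing, and there are two ways to pair the ends. On the substituted carbon at oxygen path, `[N-:1]=[N+:5]=[O:4].C[Si](C)(C)CC[C:2]#[CH:9]>>C[Si](C)(C)CC[c:2]1[o:4][n:5][n:1][cH:9]1`, O4-C2 forms and N1-C9 forms, and the product is `C[Si](C)(C)CCc1cnno1`. On the substituted carbon at nitrogen path, `[N-:1]=[N+:5]=[O:4].C[Si](C)(C)CC[C:2]#[CH:9]>>C[Si](C)(C)CC[c:2]1[n:1][n:5][o:4][cH:9]1`, O4-C9 forms and N1-C2 forms, and the product is `C[Si](C)(C)CCc1conn1`. Each product contains a ring of five atoms, made up of the same five atoms in a different sequence.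

From the structures alone the forecaster reasoned that the filled orbital of the alkyne would donate into the empty orbital of the three-atom molecule. It reasoned that this empty orbital would be concentrated at N1. The forecaster expected the chain to enlarge the filled orbital at C9 and to leave C2 better able to carry positive charge. It reasoned that N1 should bond to C9 and O4 should close onto C2. The forecaster expected that the substituted carbon at oxygen path would have the lower barrier.

The level is ωB97M-V/def2-TZVP//B3LYP-D3(BJ)/def2-SVP in the gas phase, the energies are given in electronic energy and a barrier is counted from the separated molecules, unless something else is named. The blind forecast that the substituted carbon at oxygen path would have the lower barrier does not hold: the barrier in electronic energy above the separated molecules at ωB97M-V/def2-TZVP//B3LYP-D3(BJ)/def2-SVP in the gas phase on the substituted carbon at oxygen path, 27.5 kcal/mol, and that on the substituted carbon at nitrogen path, 28.4 kcal/mol, are about the same.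

How wide is the gap, exactly? The barrier in electronic energy above the separated molecules at ωB97M-V/def2-TZVP//B3LYP-D3(BJ)/def2-SVP in the gas phase of the substituted carbon at nitrogen path and that of the substituted carbon at oxygen path lie 0.9 kcal/mol apart, which counts as about the same. Can the calculation separate the two paths at all? The substituted carbon at oxygen path and the substituted carbon at nitrogen path lie too close to name a winner.

What do the two saddle points look like, then? At each transition state the reacting atoms form a ring of five atoms. On one side the optimised structure has 2.19 Å for O4-C2 and 2.02 Å for N1-C9 at the transition state of the substituted carbon at oxygen path, and on the other 2.12 Å for O4-C9 and 2.04 Å for N1-C2 at the transition state of the substituted carbon at nitrogen path.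

A distance alone leaves open how far a bond has come, and the yardstick needs naming: bond orders are Wiberg bond orders in the IAO basis, at B3LYP-D3(BJ)/def2-SVP. The mean share of their change in bond order that the two forming bonds have made at the transition state of the substituted carbon at oxygen path, 26%, and that at the transition state of the substituted carbon at nitrogen path, 27%, are about the same. Where on the path does that put the saddle points? The transition state is early in both paths. How evenly do the two forming bonds share the change in each? The synchronicity at the transition state of the substituted carbon at oxygen path, 0.82, is smaller than that at the transition state of the substituted carbon at nitrogen path, 0.91.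

What about the far end of each path, once the ring is closed? The reaction energy in electronic energy between the separate, relaxed molecules of the two sides at ωB97M-V/def2-TZVP//B3LYP-D3(BJ)/def2-SVP in the gas phase on the substituted carbon at nitrogen path, -45.4 kcal/mol, is higher than that on the substituted carbon at oxygen path, -48.0 kcal/mol.

And the barriers from the method behind the geometries? The barrier in electronic energy above the separated molecules at B3LYP-D3(BJ)/def2-SVP in the gas phase on the substituted carbon at nitrogen path, 23.1 kcal/mol, is higher than that on the substituted carbon at oxygen path, 22.0 kcal/mol.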